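What sits on the reacting atoms as drawn? The reaction is `C[B:6](C)[O:1][CH:4]=[CH2:5].N#Cc1cccc([CH:2]=[O:3])c1>>C[B:6](C)[O:3][C@H:2](c1cccc(C#N)c1)[CH2:5][CH:4]=[O:1]`. On the left, B6 carries two methyl groups and O1, and O1 is bonded to a vinyl group whose inner carbon is C4 and whose terminal methylene carbon is C5. The other molecule is a benzaldehyde with a cyano group meta to the aldehyde group. Its aldehyde carbon, C2, bears one hydrogen and the benzene ring and is double-bonded to O3. As drawn, from left to right, this step is an aldol addition of a boron enolate to an aldehyde over a ring of six in which boron passes from the enolate's oxygen to the aldehyde's.

Which bonds are new on the product side? Two bonds form: C5-C2, between the vinyl terminus and the aldehyde carbon, and B6-O3, between boron and the aldehyde's oxygen.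

Which bond is gone? One bond breaks: O1-B6, which joined boron to the enolate's oxygen.

What happens to the multiple bonds as drawn? C4-O1 rises to a double bond. C5-C4 drops to a single bond, and O3-C2 drops to a single bond.

What stands on the right? A single molecule replaces the two. One end of it is an aldehyde group, in which C4 bears a hydrogen and O1. C5 is a methylene carbon between C4 and C2. C2 bears four different groups: a hydrogen, the cyano-substituted benzene ring, C5 and O3. It is drawn as a stereocentre with one configuration. O3 links C2 to the dimethylboron group.

A reaction energy is the difference between the separate, relaxed molecules of the two sides; both levels are run on one set of geometries, from B3LYP-D3(BJ)/def2-SVP; all energies are electronic energies in the gas phase.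

The reaction energy of this step is -18.3 kcal/mol at B3LYP/def2-SVP, -25.2 kcal/mol at B3LYP-D3(BJ)/def2-SVP: a shift of -6.9 kcal/mol.

For this class (70 counted steps), the median shift is -5.9 kcal/mol, with eight of ten between -7.6 kcal/mol and -2.6 kcal/mol; this step, one of those counted, lies inside that span.

As to a further step of the class, take 5.9 kcal/mol off the value at B3LYP/def2-SVP, and the result estimates that step's reaction energy at B3LYP-D3(BJ)/def2-SVP; 3.3 kcal/mol is the margin, as far as that span reaches from the median; what the margin covers is the shift's spread among the counted steps, not the error of either level; in this class the margin exceeds half of the median shift (3.3 kcal/mol against 5.9 kcal/mol): eight of ten counted steps shift the same way, by anything from -7.6 kcal/mol to -2.6 kcal/mol, so the rule gives the direction rather than the size.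

Applied to this step, the rule turns -18.3 kcal/mol into -24.2 kcal/mol (less 5.9 kcal/mol), where B3LYP-D3(BJ)/def2-SVP gives -25.2 kcal/mol; the two values lie 1.0 kcal/mol apart, inside the margin; without the median shift the two values lie 6.9 kcal/mol apart.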